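`C=C(C)/[C:7](N)=[N:8]\[C:4](=O)[NH2:1]`

Two carbons carry the reacting groups in this drawing: C7 bears an unlabelled amino group and an isopropenyl group, C4 bears the amino nitrogen N1 and a carbonyl oxygen, and N8 links the two carbons. The step as drawn is `C=C(C)/[C:7](N)=[N:8]\[C:4](=O)[NH2:1]>>C=C(C)[C:7](N)([N:8]=[C:4]=O)[NH2:1]`. Sorted by what happens to the bonds, this step stands with steps that start from one molecule, from a public data set, recomputed alike, in which likewise a carbon-nitrogen bond forms, a carbon-nitrogen bond breaks, a carbon-nitrogen single bond becomes a double bond and a carbon-nitrogen double bond becomes a single bond. The class takes in which changing bonds share an atom and leaves out all else in a structure; in size the members go up to 10 non-hydrogen atoms. The reactant is one open-chain molecule. C7 is the carbon end of a carbon-nitrogen double bond to N8, and the isopropenyl group puts a carbon-carbon double bond directly beside that carbon. N8 has only C7 and C4 as neighbours and carries no hydrogen as drawn. N1 carries two hydrogens and starts out on the carbonyl carbon C4. In the step, N1 passes from C4 to C7: the new bond C7-N1 forms and C4-N1 breaks. C7-N8 drops to a single bond, and C4-N8 rises to a double bond. At the saddle point C7, N8, C4 and N1 make a ring of four atoms. New in the product is an isocyanate group, built from N8, C4 and the oxygen and attached to C7, and C7 now bears two amino groups, N1 being one of them. Gas phase, electronic energies, barriers from the minimum at the reactant end of the path; the geometries come from B3LYP-D3(BJ)/def2-SVP. From B3LYP-D3(BJ)/def2-SVP to ωB97M-V/def2-TZVP this step's barrier goes from 45.0 kcal/mol to 43.1 kcal/mol: by -1.9 kcal/mol. Its class, 116 steps computed alike, has a median of -1.3 kcal/mol for that change, with eight of ten from -3.4 kcal/mol to +0.4 kcal/mol: this step lies inside that span. The class's median move, -1.3 kcal/mol, is smaller than the allowance, so it is the allowance that counts; the barrier at ωB97M-V/def2-TZVP of a next step computed alike is estimated by its barrier at B3LYP-D3(BJ)/def2-SVP with the class's median added, give or take 2.1 kcal/mol: in the class itself that held for eight of ten or more of the steps. Taken as it is, this step's barrier at B3LYP-D3(BJ)/def2-SVP misses the one at ωB97M-V/def2-TZVP by 1.9 kcal/mol; with the median added it reads 43.7 kcal/mol and misses by 0.6 kcal/mol: within the allowance. The 116 steps counted include this step.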